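`C[S@:2]([CH2:1][CH3:4])=[N:7]S(=O)(=O)Cc1ccccc1`

What sits at the reacting atoms here? You have an ethyl group on sulfur S2 and, on nitrogen N7, a sulfonyl group that carries a benzyl group, all in one molecule: `C[S@:2]([CH2:1][CH3:4])=[N:7]S(=O)(=O)Cc1ccccc1>>[CH2:4]=[CH2:1].C[S:2][NH:7]S(=O)(=O)Cc1ccccc1`. The step drawn here, read from left to right, is a syn elimination of a sulfilimine over five centres, the nitrogen taking the beta hydrogen, giving an alkene and a sulfenamide.

Start on the left, with the one molecule you are given. It is a sulfilimine, and S2 is drawn with a specified configuration and a double bond to N7. The ethyl group is joined to S2 through its methylene carbon, C1. Its far end, C4, is a methyl carbon, and H4 is one of the three hydrogens on it.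

What do you find on the right? Two molecules. The small one is ethene, built from C4 and C1, each with two hydrogens. The large one is the sulfenamide, in which a single bond joins S2 to N7, and N7 bears the former H4 and the sulfonyl group. Does S2 keep a specified configuration? No, the right side shows none at that sulfur.

Which bond is new? H4-N7 forms. Which bonds are gone? H4-C4 breaks, and C1-S2 breaks as well. C4-C1 rises to a double bond, and with that break the two carbons leave as a molecule of their own.

Energies, geometries and harmonic frequencies alike come from B3LYP-D3(BJ)/def2-SVP, gas phase; for both reaction energies the reactant side's energy is taken off the product side's: a difference between the separate, relaxed molecules of the two sides; the class is one in which one molecule becomes two; each species counts as an ideal gas at 1 atm, 298.15 K. This step's reaction energy: 0.6 kcal/mol in electronic energy, -14.1 kcal/mol in free energy; the correction is -14.7 kcal/mol. By itself the entropy term is -12.5 kcal/mol: each of the two products has translation and rotation of its own, where the one reactant had a single share; the rest of the correction, -2.2 kcal/mol, is zero-point energy and thermal enthalpy. Whatever the class, over 8,144 computed steps in which one molecule becomes two, the largest with 24 non-hydrogen atoms, the corrections centre on a median of -15.1 kcal/mol, with four in five between -17.1 kcal/mol and -13.3 kcal/mol; a step of an unknown class can go by this: take 15.1 kcal/mol off its electronic reaction energy, give or take 2.0 kcal/mol. That margin comes from the steps counted, most of which lose a small molecule, and does not hold for every class: many steps that split a molecule take off about 18 kcal/mol. Among 39 counted steps of this class the median correction is -14.2 kcal/mol; -15.4 kcal/mol to -13.5 kcal/mol holds four in five; this step lies inside that range. The finer rule puts the reaction energy in free energy of a further step of the class at its electronic reaction energy less 14.2 kcal/mol, margin 1.2 kcal/mol, that range's farthest reach from its median; a margin here is on the correction alone, not on the reaction energy's own accuracy. On this step, by the count of molecules alone, 0.6 kcal/mol less 15.1 kcal/mol gives -14.5 kcal/mol, 0.4 kcal/mol from the computed -14.1 kcal/mol: inside the count's margin of 2.0 kcal/mol. The class's rule, worked likewise: 0.6 kcal/mol less 14.2 kcal/mol gives -13.6 kcal/mol, 0.5 kcal/mol from the computed -14.1 kcal/mol, inside the class's margin of 1.2 kcal/mol; on this step the rule by the count of molecules is the closer of the two.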